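Let us write up the bonds at stake in `c1cc([C@@H:6]([O:2][CH:8]=[CH2:4])[CH:5]=[CH2:7])ccn1>>c1cc(/[CH:6]=[CH:5]/[CH2:7][CH2:4][CH:8]=[O:2])ccn1`: C4-C7 forms, O2-C6 breaks. Around them, C8-O2 rises to a double bond, C6-C5 rises to a double bond, C4-C8 drops to a single bond and C5-C7 drops to a single bond. Now we draw the partner beside it, `COc1ccc([C@H:6]([O:2][CH:8]=[CH2:4])[CH:5]=[CH2:7])cc1>>COc1ccc(/[CH:6]=[CH:5]/[CH2:7][CH2:4][CH:8]=[O:2])cc1`, with the labels carried over. The one difference between the two reactions is the group on C6: a 4-pyridyl group in one and a 4-methoxyphenyl group in the other. C6 is an end of O2-C6, the bond that breaks, and the change sits directly on an atom that loses a bond.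

What does this swap do to the barrier? Does O2-C6, the bond at the changed atom, come along differently in the two transition states? And what about C4-C7, which has no bond to C6?

For every energy on this board, unless the sentence names something else, read every energy as electronic energy at ωB97M-V/def2-TZVP on geometries from B3LYP-D3(BJ)/def2-SVP in the gas phase and every barrier as measured from the reactant at its lowest located minimum. As for the barrier, going from the 4-pyridyl member to the 4-methoxyphenyl member lowers the barrier in electronic energy above the reactant at its lowest located minimum at ωB97M-V/def2-TZVP//B3LYP-D3(BJ)/def2-SVP in the gas phase by 1.5 kcal/mol, from 35.8 kcal/mol to 34.3 kcal/mol.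

Now we take each saddle point in turn, with O2-C6 as the bond to ask about, then C4-C7. Bond orders are Wiberg bond orders in the IAO basis, at B3LYP-D3(BJ)/def2-SVP. In the 4-pyridyl member the reacting atoms form a ring of six atoms, a boat. At the transition state of the 4-pyridyl member, O2-C6 is further along than C4-C7. In the 4-methoxyphenyl member the reacting atoms form a ring of six atoms, a boat, and O2-C6 is further along than C4-C7 at the transition state of the 4-methoxyphenyl member.

How far has each bond come, taken one at a time, and how evenly do the two change? The two members are about the same in the mean share of their change in bond order that the two forming and breaking bonds have made, the share of its change in bond order that C4-C7 has made, the share of its change in bond order that O2-C6 has made and the synchronicity, all at the transition state. Where on the path does the saddle point sit? The transition state is central in both members.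

And where does the step end, at `O=CCC/C=C/c1ccncc1` and at `COc1ccc(/C=C/CCC=O)cc1`? The reaction energy in electronic energy between the reactant and the product, each at its lowest located minimum at ωB97M-V/def2-TZVP//B3LYP-D3(BJ)/def2-SVP in the gas phase for the 4-pyridyl member, -19.8 kcal/mol, and that for the 4-methoxyphenyl member, -19.6 kcal/mol, are about the same.

We close the board with one more look at the two barriers: the barrier in electronic energy above the reactant at its lowest located minimum at B3LYP-D3(BJ)/def2-SVP in the gas phase for the 4-methoxyphenyl member, 26.0 kcal/mol, is lower than that for the 4-pyridyl member, 28.1 kcal/mol.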